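Which bonds have to be made and which broken in `C/[N:6]=[N+:4](\C)[N-:3]C(=O)C(F)(F)F.CO[C:1](C)=[CH2:7]>>CO[C@@:1]1(C)[N:6](C)[N:4](C)[N:3](C(=O)C(F)(F)F)[CH2:7]1`? The step drawn here, read from left to right, is a 1,3-dipolar cycloaddition of an azimine to an alkene.

What does the azimine bring, `C/[N:6]=[N+:4](\C)[N-:3]C(=O)C(F)(F)F`? It brings a chain of three nitrogen atoms, N6, N4 and N3. N6 carries a methyl group and is double-bonded to N4. N4, the middle atom, carries another methyl group and the formal positive charge. N3 carries the formal negative charge and a trifluoroacetyl group, whose carbonyl carbon is joined to N3 and to a trifluoromethyl group.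

What does the alkene bring, `CO[C:1](C)=[CH2:7]`? Its double bond joins C1 and C7. C1 carries a methoxy group and a methyl group. C7 is a methylene end with two hydrogens.

Which bonds change between the two molecules? Two bonds form, N6-C1 and N3-C7, each joining one end of the nitrogen chain to one end of the alkene. No bond breaks outright. N6-N4 drops to a single bond, and C1-C7 drops to a single bond.

What is new in the product, `CO[C@@:1]1(C)[N:6](C)[N:4](C)[N:3](C(=O)C(F)(F)F)[CH2:7]1`? It holds a five-membered ring of C1, N6, N4, N3 and C7, and it has no formal charges. C1 is a stereocentre bearing the methoxy group, the methyl group, N6 and C7. C7 is a ring methylene between C1 and N3. N6, N4 and N3 each have three single bonds.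

The geometries come from B3LYP-D3(BJ)/def2-SVP; the barriers, electronic energies in the gas phase, count from the separated molecules. From B3LYP/def2-SVP to B3LYP-D3(BJ)/def2-SVP this step's barrier goes from 18.5 kcal/mol to 7.8 kcal/mol: by -10.7 kcal/mol. Its class, 162 steps computed alike, has a median of -10.3 kcal/mol for that change, with eight of ten from -11.6 kcal/mol to -8.5 kcal/mol: this step lies inside that span. In eight of ten or more of these steps the class's median, added to the barrier at B3LYP/def2-SVP, gave the barrier at B3LYP-D3(BJ)/def2-SVP to within 1.8 kcal/mol: on a next step of the class computed alike allow for that much. On this step itself 18.5 kcal/mol with the median added gives 8.2 kcal/mol, 0.4 kcal/mol from the 7.8 kcal/mol at B3LYP-D3(BJ)/def2-SVP: within that allowance; taken as it is, the barrier at B3LYP/def2-SVP misses that at B3LYP-D3(BJ)/def2-SVP by 10.7 kcal/mol; this step is itself among the 162 steps counted. This step's barrier is better taken from ωB97M-V/def2-TZVP, which on the same geometries gives 17.8 kcal/mol.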